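`[H]/N=[C:1](N)/[N:7]=[C:8](/C)[CH:6](C)[CH3:2]`

The forecaster thought first of a retro-ene type fragmentation, which it pictured as running through a six-membered ring of reacting atoms. It reasoned that three bonds are given up while only one is made, so the transition state should have to pay for much bond loss at once. It argued that the nitrile being formed and the amidine being set free should both steady the transition state, and it expected this to keep the cost below that of a purely hydrocarbon case of the same type. On the geometry, the forecaster assumed that H2 would sit roughly in the middle between its two carbons. It expected the carbon-nitrogen bond to be stretched from a conjugated single bond toward separation, clearly broken in character but not at a van der Waals distance. The forecaster concluded that the transition state would be central.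

Now the structures themselves. The reactant is `[H]/N=[C:1](N)/[N:7]=[C:8](/C)[CH:6](C)[CH3:2]`. C1 carries an amino group and an imine nitrogen and is bonded to N7. N7 is double-bonded to C8, which bears a methyl group and C6. C6 bears a methyl group and C2, and H2 is one of the hydrogens on C2. On the product side stand three molecules: propene `C[CH:6]=[CH2:2]`, acetonitrile `C[C:8]#[N:7]` and formamidine `[H]/N=[CH:1]\N`. Between the two pictures C1-H2 forms, while C2-H2 breaks, C6-C8 breaks and C1-N7 breaks. C6-C2 rises to a double bond. The reacting atoms C1, N7, C8, C6, C2 and H2 make up a ring of six.

What does that ring look like at the saddle point? The calculation gives 1.23 Å for C1-H2 and 1.44 Å for C2-H2 and 1.86 Å for C6-C8 and 2.12 Å for C1-N7 at the transition state. For the hydrogen between its two carbons, C2-H2 at the transition state, 1.44 Å, is longer than C1-H2, 1.23 Å.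

A word on terms: by bond order is meant the Wiberg bond order in the IAO basis, by charge the IAO charge, at B3LYP-D3(BJ)/def2-SVP on the data set's geometries. On the hydrogen transfer: C1-H2 has made 63% of its change in bond order at the transition state, and C2-H2 has made 64% of its change in bond order. On the two heavy-atom bonds: C1-N7 has made 72% of its change in bond order, and C6-C8 has made 42% of its change in bond order. Between these two, C1-N7 is further along than C6-C8 at the transition state. The two bonds that gain order show a C6-C2 bond order of 1.32 at the transition state and a C8-N7 bond order of 2.32. Over the whole ring, the four forming and breaking bonds have made 60% of their change in bond order on average, and the calculation gives a synchronicity of 0.90 at the transition state.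

How high is the climb? For the energies, the level is B3LYP-D3/TZVP in the gas phase and the energies are given in electronic energy, unless something else is named; a barrier is counted from the reactant as the data set optimised it on its own. Bond orders and charges are ours, at B3LYP-D3(BJ)/def2-SVP on the geometries of the RGD1 data set; the energies are that set's own, at B3LYP-D3/TZVP; the set assigned the saddle point to this reaction with a trained classifier, and it reports no path followed from it at a DFT level. The calculation gives an 89.3 kcal/mol barrier in electronic energy at B3LYP-D3/TZVP in the gas phase (above the reactant as the data set optimised it on its own). The fragmentation comes with a 32.2 kcal/mol reaction energy in electronic energy at B3LYP-D3/TZVP in the gas phase (between the molecules of the two sides, each as the data set optimised it on its own). For the way back, from three molecules to one, the calculation gives a reverse barrier in electronic energy at B3LYP-D3/TZVP in the gas phase (above the separate products, each as the data set optimised it on its own) that comes to 57.1 kcal/mol.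

Now the verdicts, item by item. On the barrier: the blind forecast of 51.0 kcal/mol for the barrier in electronic energy at B3LYP-D3/TZVP in the gas phase (above the reactant as the data set optimised it on its own) was 38.3 kcal/mol too low. On the new bond to hydrogen: the blind forecast of 1.40 Å for C1-H2 at the transition state was 0.17 Å too long. On the carbon-nitrogen bond: the forecast of 1.92 Å for C1-N7 was 0.20 Å too short. On the position of the saddle point: the blind forecast that the transition state would be central does not hold: the saddle point is late.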